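What do we mean by the barrier of this step, when one saddle point can carry several numbers?

Good question, and the drawing is the place to begin: `COC(OC)[C:7]1=[CH:9][CH:6]=[CH:1][CH2:8][S:5]1>>COC(OC)[C:7](/[CH:9]=[CH:6]\[CH:1]=[CH2:8])=[S:5]`. Two methoxy groups share one carbon, and that carbon stands on C7. C7 also carries S5 and C9. S5 joins C7 to C8, and C8 is a methylene carbon that also holds C1. The ring of the reactant has six atoms. As drawn, from left to right, this step is a six-electron ring opening of a 2H-thiopyran, in which the bond from sulfur to the saturated ring carbon breaks, to an open-chain thiocarbonyl compound with a cis middle double bond. In the drawing, S5-C8 breaks, S5-C7 rises to a double bond, C8-C1 rises to a double bond and C6-C9 rises to a double bond. C1-C6 drops to a single bond, and C9-C7 drops to a single bond.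

What would one expect from these structures alone? The forecaster reasoned that a thiocarbonyl pi bond would be weak next to a carbonyl pi bond, so the open chain should lie uphill of the ring. The forecaster reasoned that the group on C7 would lend the thiocarbonyl carbon some stabilization. The longer conjugation of the open chain should win back part of the loss. For the climb, the forecaster thought the cyclic transition state would be well stabilized, while flattening C8 should cost something.

Now we need a convention. Unless the sentence names something else, read every energy as electronic energy at ωB97M-V/def2-TZVP on geometries from B3LYP-D3(BJ)/def2-SVP in the gas phase and every barrier as measured from the reactant at its lowest located minimum. The calculation gives a barrier of 35.4 kcal/mol in electronic energy above the reactant at its lowest located minimum at ωB97M-V/def2-TZVP//B3LYP-D3(BJ)/def2-SVP in the gas phase. The blind forecast of 30.0 kcal/mol for the barrier in electronic energy above the reactant at its lowest located minimum at ωB97M-V/def2-TZVP//B3LYP-D3(BJ)/def2-SVP in the gas phase lies 5.4 kcal/mol under the calculated value.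

Next, ask where the count starts. The end of the path is a starting point of its own, and there we read a barrier of 35.4 kcal/mol in electronic energy above the minimum at the reactant end of the path at ωB97M-V/def2-TZVP//B3LYP-D3(BJ)/def2-SVP in the gas phase.

Now hold the geometries still and change the method. With the saddle point and the minima on both sides kept as optimised at B3LYP-D3(BJ)/def2-SVP, the barrier in electronic energy above the reactant at its lowest located minimum in the gas phase comes to 27.5 kcal/mol at B3LYP-D3(BJ)/def2-SVP, 28.0 kcal/mol at B3LYP-D3(BJ)/def2-TZVP, 33.4 kcal/mol at ωB97X-D/def2-SVP, 34.3 kcal/mol at ωB97X-D/def2-TZVP and 35.4 kcal/mol at ωB97M-V/def2-TZVP. Take each shift on its own. With B3LYP-D3(BJ)/def2-SVP as the reference, B3LYP-D3(BJ)/def2-TZVP//B3LYP-D3(BJ)/def2-SVP moves the barrier, counted from the reactant at its lowest located minimum, by no more than 0.5 kcal/mol, in electronic energy in the gas phase: the two values count as about the same. With B3LYP-D3(BJ)/def2-SVP as the reference, ωB97X-D/def2-SVP//B3LYP-D3(BJ)/def2-SVP gives a barrier, counted from the reactant at its lowest located minimum, that is 5.9 kcal/mol higher, in electronic energy in the gas phase, and with B3LYP-D3(BJ)/def2-SVP as the reference, ωB97X-D/def2-TZVP//B3LYP-D3(BJ)/def2-SVP gives a barrier, counted from the reactant at its lowest located minimum, that is 6.8 kcal/mol higher, in electronic energy in the gas phase.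

The surroundings come last. The barrier, counted from the reactant at its lowest located minimum, moves by 0.3 kcal/mol on the way from the gas phase into a conductor-like polarizable continuum model of acetonitrile, at B3LYP-D3(BJ)/def2-SVP, in electronic energy: the two values count as about the same; the barrier, counted from the reactant at its lowest located minimum, moves by 0.0 kcal/mol on the way from the gas phase into the SMD (solvation model based on density) continuum model of acetonitrile, at B3LYP-D3(BJ)/def2-SVP, in electronic energy: the two values count as about the same. Turning to the second solvent, the barrier, counted from the reactant at its lowest located minimum, moves by 0.1 kcal/mol on the way from the gas phase into a conductor-like polarizable continuum model of toluene, at B3LYP-D3(BJ)/def2-SVP, in electronic energy: the two values count as about the same; the barrier, counted from the reactant at its lowest located minimum, moves by 0.0 kcal/mol on the way from the gas phase into the SMD (solvation model based on density) continuum model of toluene, at B3LYP-D3(BJ)/def2-SVP, in electronic energy: the two values count as about the same.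

Where does the step lead? The step comes to a reaction energy of 21.9 kcal/mol in electronic energy between the reactant and the product, each at its lowest located minimum at ωB97M-V/def2-TZVP//B3LYP-D3(BJ)/def2-SVP in the gas phase. The blind forecast of 10.0 kcal/mol for the reaction energy in electronic energy between the reactant and the product, each at its lowest located minimum at ωB97M-V/def2-TZVP//B3LYP-D3(BJ)/def2-SVP in the gas phase lies 11.9 kcal/mol under the calculated value. The path ends with a reaction energy of 29.0 kcal/mol in electronic energy between the minima at the two ends of the path at ωB97M-V/def2-TZVP//B3LYP-D3(BJ)/def2-SVP in the gas phase. A third figure is a reaction energy of 22.8 kcal/mol in electronic energy between the minima at the two ends of the path at B3LYP-D3(BJ)/def2-SVP in the gas phase.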